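The forecaster saw the drawn structures, the bonds that change and what was asked. It saw no energy, no length and no bond order from the calculation.

What do the structures show? The reactant is `C[CH:8]([OH:3])N1N(C)C1(C)C`. C8 carries a methyl group, the hydrogen H8, the hydroxyl oxygen O3 and one nitrogen of a three-membered ring. O3 carries H3. In the step `CN1N([CH:8](C)[OH:3])C1(C)C>>CN1N([C:8](C)=[O:3])C1(C)C.[H][H]` C8-H8 breaks, O3-H3 breaks, H3-H8 forms, and C8-O3 rises to a double bond. The products are `C[C:8](=[O:3])N1N(C)C1(C)C` and `[H][H]`. The reacting atoms C8, H8, H3 and O3 close a ring of four atoms at the transition state.

How high should the barrier be? The forecaster reasoned that the two hydrogens would have to come close while their old bonds were still largely intact. It thought that orbital overlap in a square arrangement would be poor, so it expected a very high cost, as for loss of dihydrogen from a simple alcohol. The forecaster argued that the nitrogen on C8 could give its lone pair to the developing carbonyl and steady positive character on C8 while H8 left like a hydride. The methyl group was thought to push the same way, only more weakly. The forecaster judged that a nitrogen in the small ring would have a less available lone pair, so that the help would be weakened. It therefore expected a barrier a little under that of a bare alcohol.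

What should the transition state look like? The forecaster pictured a new hydrogen-hydrogen contact that would already be fairly short. It expected the carbon-hydrogen bond to be stretched clearly past its normal length. The forecaster reasoned that the heavy atoms would have moved a good part of the way toward the carbonyl, so it guessed a central position.

Now the geometry of the optimised saddle point. The new bond appears there as H3-H8 at 1.10 Å at the transition state, and the forecast of 1.00 Å for H3-H8 came out 0.10 Å too short, which counts as a hit.

The bond from carbon to the leaving hydrogen starts as C8-H8 at 1.11 Å at the reactant end of the path. The saddle point has C8-H8 at 1.72 Å at the transition state, and the forecast of 1.50 Å for C8-H8 came out 0.22 Å too short.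

How far have the bonds come? Here by bond order is meant the Wiberg bond order in the IAO basis, by charge the IAO charge, at B3LYP-D3(BJ)/def2-SVP. In the calculation C8-H8 has covered 72% of the way to its product bond order at the transition state, while H3-H8 has covered 32% of the way to its product bond order. For the third bond, O3-H3 has covered 57% of the way to its product bond order. Further, on average the three forming and breaking bonds stand at 54% of their change in bond order. On the position, the blind forecast that the transition state would be central holds: the transition state is central.

What remains is the energy. As a convention, barriers are counted from the minimum at the reactant end of the path; unless something else is named they are given in electronic energy, in the gas phase, at ωB97M-V/def2-TZVP//B3LYP-D3(BJ)/def2-SVP. The calculation gives a barrier of 85.2 kcal/mol in electronic energy above the minimum at the reactant end of the path at ωB97M-V/def2-TZVP//B3LYP-D3(BJ)/def2-SVP in the gas phase. The blind forecast of 78.0 kcal/mol for the barrier in electronic energy above the minimum at the reactant end of the path at ωB97M-V/def2-TZVP//B3LYP-D3(BJ)/def2-SVP in the gas phase came out 7.2 kcal/mol too low.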